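`CC(=O)O/[CH:6]=[CH:9]/[CH:2]=[CH2:5].O=[N+]([O-])[CH:8]=[CH2:7]`

One group is all that separates the two reactions. The diene `C=C/C=C/OC(C)=O` stays as it is, and its partner carries on C8 either a nitro group, as `C=C[N+](=O)[O-]`, or a cyano group, as `C=CC#N`. Where does that group stand relative to the reacting atoms? The drawn change for the nitro member settles this: `CC(=O)O/[CH:6]=[CH:9]/[CH:2]=[CH2:5].O=[N+]([O-])[CH:8]=[CH2:7]>>CC(=O)O[C@H:6]1[CH:9]=[CH:2][CH2:5][C@@H:8]([N+](=O)[O-])[CH2:7]1`. C5-C8 forms, C6-C7 forms, and a ring of six atoms closes. C2-C9 rises to a double bond. C5-C2 drops to a single bond, C9-C6 drops to a single bond, and C8-C7 drops to a single bond. The varied group sits directly on C8, an atom that gains a bond, and C7 at the other end of the partner's double bond is a methylene end.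

Three things have to be known before anything can be said about this change. How high is the barrier with each group? What does each transition state look like, bond by bond? Where does each step end?

Every energy below stands on one footing: the level is ωB97M-V/def2-TZVP//B3LYP-D3(BJ)/def2-SVP in the gas phase and the energies are given in electronic energy, unless something else is named; a barrier is counted from the separated molecules. For the two barriers themselves, from the cyano member to the nitro member the barrier in electronic energy above the separated molecules at ωB97M-V/def2-TZVP//B3LYP-D3(BJ)/def2-SVP in the gas phase goes down by 3.9 kcal/mol, from 17.9 kcal/mol to 14.0 kcal/mol.

A barrier is a single number, and a careful reader will want to see the structures behind it. In each member the reacting atoms at the transition state form a ring of six atoms, and the shape is endo. That describes shape alone. To say how far the bonds have changed takes a measure, and the bond orders are of Wiberg's kind, in the IAO basis, at B3LYP-D3(BJ)/def2-SVP. Where on the path does the saddle point stand? The transition state is early in both members.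

The bond to ask about next is C5-C8, which ends on the carbon carrying the varied group. Then comes C6-C7, which ends on C7, next to that carbon. What share of its change has each made in the two members, and how evenly do they run? The two members are about the same in the mean share of their change in bond order that the two forming bonds have made, the share of its change in bond order that C5-C8 has made, the share of its change in bond order that C6-C7 has made and the synchronicity, all at the transition state.

A transition state leaves open what the step delivers. Each step ends at the ring with the varied group on C8, and what remains to ask is the energy between the two sides: the reaction energy in electronic energy between the separate, relaxed molecules of the two sides at ωB97M-V/def2-TZVP//B3LYP-D3(BJ)/def2-SVP in the gas phase for the cyano member, -47.6 kcal/mol, is higher than that for the nitro member, -51.6 kcal/mol.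

One doubt is left over the barriers. With the energies taken from the geometry calculation itself, what do the two members show? The barrier in electronic energy above the separated molecules at B3LYP-D3(BJ)/def2-SVP in the gas phase for the cyano member, 12.0 kcal/mol, is higher than that for the nitro member, 7.1 kcal/mol.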